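`C[C:2]#[C:8][CH2:5][B:4]1OCCO1.C1CC1[CH:1]=[O:3]`

Six atoms, C1, C2, C8, C5, B4 and O3, make up the ring in which the bonds change in this step: `C[C:2]#[C:8][CH2:5][B:4]1OCCO1.C1CC1[CH:1]=[O:3]>>C[C:2](=[C:8]=[CH2:5])[C@H:1](C1CC1)[O:3][B:4]1OCCO1`. The step drawn here, read from left to right, is a propargylboration of an aldehyde, in which the far end of the triple bond takes the carbonyl carbon over a ring of six. The left side holds two molecules. One is a propargylic boronic ester of ethylene glycol, `C[C:2]#[C:8][CH2:5][B:4]1OCCO1`, in which a five-membered ring contains the boron atom B4 and two oxygens. B4 is bonded to the methylene carbon C5, and C5 stands on C8 of the triple bond; the other end of that triple bond, C2, carries a methyl group. The second molecule is cyclopropanecarbaldehyde, `[O:3]=[CH:1]C1CC1`: its carbonyl carbon C1 bears a hydrogen and a cyclopropyl ring, and O3 is the carbonyl oxygen. The right side holds one molecule, `[CH2:5]=[C:8]=[C:2](C)[C@@H:1]([O:3][B:4]1OCCO1)C1CC1`, an allene joined through C1 to a borate ester. Two bonds are new there, C2-C1 and B4-O3, and C5-B4 is gone. O3-C1 drops to a single bond, C8-C5 rises to a double bond, and the triple bond C2-C8 of the left side stands as a double bond on the right. C8 is the central carbon of the allene, and C5 is its methylene end. C1 is a stereocentre on the right side, drawn as one enantiomer. B4 carries three oxygens, O3 among them. A reaction energy here is the product side's energy less the reactant side's, taken between the separate, relaxed molecules of the two sides; the geometries, the harmonic frequencies and the energies all come from one level, B3LYP-D3(BJ)/def2-SVP in the gas phase; throughout this class two molecules become one; free energies are for ideal gases at 298.15 K, each species at 1 atm; the entropy term of a correction is minus that temperature times the change of entropy, so a loss of entropy gives it a plus sign. For this step the calculation gives a reaction energy of -40.3 kcal/mol in electronic energy and of -21.5 kcal/mol in free energy: its correction is +18.8 kcal/mol. Two molecules end as one, so free motion has turned into vibration: the entropy term alone comes to +16.4 kcal/mol; the remaining +2.4 kcal/mol of the correction comes from zero-point energy and thermal enthalpy. Over all 30,148 computed steps in which two molecules become one, whatever their class, none larger than 28 non-hydrogen atoms, the median correction is +18.1 kcal/mol, four in five from +16.0 kcal/mol to +19.8 kcal/mol; so the rule by the count of molecules reads, for a step of no known class: its electronic reaction energy plus 18.1 kcal/mol, with 2.1 kcal/mol as the margin. That margin comes from the classes counted, most of them cycloadditions, and does not hold for every class: many steps that join two molecules add only about 15 kcal/mol. For the 48 steps counted in this class alone the correction has a median of +16.4 kcal/mol and spans +14.9 kcal/mol to +17.6 kcal/mol in four cases of five; the step told here stands over that range. To estimate the reaction energy in free energy of a further step of this class, add 16.4 kcal/mol to its electronic reaction energy and allow a margin of 1.5 kcal/mol, that range's farthest reach from its median, which covers at least four in five of the counted steps; neither margin says how accurate a reaction energy is at this level: each measures the spread of the correction. This step by the count of molecules: -22.2 kcal/mol, against -21.5 kcal/mol from the calculation, a gap of 0.7 kcal/mol, inside the count's margin of 2.1 kcal/mol. The class's rule, worked likewise: -40.3 kcal/mol plus 16.4 kcal/mol gives -23.9 kcal/mol, and that lies 2.4 kcal/mol from the computed -21.5 kcal/mol, outside the class's margin of 1.5 kcal/mol; on this step the rule by the count of molecules is the closer of the two.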